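`O=[N+]([O-])c1cccc(/[CH:2]=[CH:8]/[CH:1]=[CH:3]\[CH:6]=[CH2:7])c1`

On C2, one end of an open chain of six carbons, sits a benzene ring with a nitro group meta to the chain; C7, the other end, is a plain methylene end with two hydrogens. The reaction as drawn is `O=[N+]([O-])c1cccc(/[CH:2]=[CH:8]/[CH:1]=[CH:3]\[CH:6]=[CH2:7])c1>>O=[N+]([O-])c1cccc([C@@H:2]2[CH2:7][CH:6]=[CH:3][CH:1]=[CH:8]2)c1`. As drawn, from left to right, this step is a 6 pi electrocyclic ring closure.

The reactant carries no other substituent: C8, C1, C3 and C6 each bear one hydrogen. Read along the chain, the double bonds are C8-C2, C3-C1 and C7-C6, linked by the single bonds C1-C8 and C6-C3. C8-C2 is drawn trans, with the benzene ring and C1 on opposite sides. C3-C1, the central double bond of the chain, is drawn cis, with C8 and C6 on the same side. The benzene ring and the nitro group stand outside the list of changing bonds; they stay attached to C2 throughout.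

From left to right, the two chain ends join: C7-C2 forms, the one new bond between atoms that were apart, and it closes a six-membered ring. C8-C2, C3-C1 and C7-C6 each drop to a single bond. C1-C8 and C6-C3 each rise to a double bond. The product is a cyclohexadiene, with C7 as its ring methylene and C2 as a saturated ring carbon that bears one hydrogen and the nitro-substituted benzene ring. C2 is a new stereocentre, drawn as one hand.

Gas phase, electronic energies, barriers from the reactant at its lowest located minimum; the geometries come from B3LYP-D3(BJ)/def2-SVP. -0.7 kcal/mol: by so much this step's barrier moves from M06-2X/def2-TZVP, 30.0 kcal/mol, to ωB97M-V/def2-TZVP, 29.3 kcal/mol. Eight of ten of the 171 steps of its class computed alike show a move between -1.0 kcal/mol and +0.2 kcal/mol, with a median of -0.4 kcal/mol: this step lies inside that span. The class's median move, -0.4 kcal/mol, is small: what counts on a next step of this class computed alike is the allowance: the barrier at M06-2X/def2-TZVP with the median added came within 0.6 kcal/mol of the barrier at ωB97M-V/def2-TZVP in eight of ten or more of these steps. Held against this step: the sum, 29.6 kcal/mol, lies 0.3 kcal/mol from the barrier at ωB97M-V/def2-TZVP, 29.3 kcal/mol: inside the allowance.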